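`CC[N:4]=[N+:6]=[N-:5].N#Cc1cccc([C:2]#[CH:8])c1`

Five atoms make up the ring at the saddle point, N4, N6, N5, C2 and C8, and the reaction they belong to is `CC[N:4]=[N+:6]=[N-:5].N#Cc1cccc([C:2]#[CH:8])c1>>CC[n:4]1[n:6][n:5][c:2](-c2cccc(C#N)c2)[cH:8]1`. As drawn, from left to right, this step is a 1,3-dipolar cycloaddition of an azide to an alkyne.

Reading the left side: the azide `CC[N:4]=[N+:6]=[N-:5]` has its ethyl group on N4, N6 is the middle nitrogen with the formal positive charge, and N5 is the end nitrogen with the formal negative charge. N4-N6 and N6-N5 are both drawn as double bonds. The alkyne `[CH:8]#[C:2]c1cccc(C#N)c1` has C8-C2 drawn as a triple bond; C8 carries the hydrogen, and C2 carries the benzene ring with the cyano group. Two bonds form: N4-C8 and N5-C2. The product `CC[n:4]1[cH:8][c:2](-c2cccc(C#N)c2)[n:5][n:6]1` holds a five-membered ring with the ethyl group on N4, the hydrogen on C8 and the benzene ring on C2.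

Open questions for these notes. How high is the saddle point? What is the reaction energy? How far do those two numbers differ from level to level on one set of structures?

The saddle point and the minima on both sides were optimised at B3LYP-D3(BJ)/def2-SVP, and each other level here is a single point on those geometries. Convention for these notes: unless the sentence names something else, read every energy as electronic energy at B3LYP-D3(BJ)/def2-SVP in the gas phase and every barrier as measured from the separated molecules.

Start at the geometry's own level. The climb to the saddle point comes out as a 13.7 kcal/mol barrier in electronic energy above the separated molecules at B3LYP-D3(BJ)/def2-SVP in the gas phase. For the whole step, left side to right side, the calculation has a -77.2 kcal/mol reaction energy in electronic energy between the separate, relaxed molecules of the two sides at B3LYP-D3(BJ)/def2-SVP in the gas phase.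

Now the functional stays and the basis set changes. On those geometries the climb comes out as a 17.6 kcal/mol barrier in electronic energy above the separated molecules at B3LYP-D3(BJ)/def2-TZVP//B3LYP-D3(BJ)/def2-SVP in the gas phase. Against the geometry's own level: with B3LYP-D3(BJ)/def2-SVP as the reference, B3LYP-D3(BJ)/def2-TZVP//B3LYP-D3(BJ)/def2-SVP gives a barrier, counted from the separated molecules, that is 3.9 kcal/mol higher, in electronic energy in the gas phase. The step as a whole comes to a -68.9 kcal/mol reaction energy in electronic energy between the separate, relaxed molecules of the two sides at B3LYP-D3(BJ)/def2-TZVP//B3LYP-D3(BJ)/def2-SVP in the gas phase.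

Next the basis set stays and the functional changes. Here the climb is a 13.3 kcal/mol barrier in electronic energy above the separated molecules at PBE0-D3(BJ)/def2-SVP//B3LYP-D3(BJ)/def2-SVP in the gas phase. The shift: with B3LYP-D3(BJ)/def2-SVP as the reference, PBE0-D3(BJ)/def2-SVP//B3LYP-D3(BJ)/def2-SVP moves the barrier, counted from the separated molecules, by no more than 0.4 kcal/mol, in electronic energy in the gas phase: the two values count as about the same. The whole step stands at a -86.8 kcal/mol reaction energy in electronic energy between the separate, relaxed molecules of the two sides at PBE0-D3(BJ)/def2-SVP//B3LYP-D3(BJ)/def2-SVP in the gas phase.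

Last comes a different functional with a different basis set in one move. On the same geometries the climb is a 17.3 kcal/mol barrier in electronic energy above the separated molecules at M06-2X/6-31G(d)//B3LYP-D3(BJ)/def2-SVP in the gas phase. The whole step comes out at a -82.1 kcal/mol reaction energy in electronic energy between the separate, relaxed molecules of the two sides at M06-2X/6-31G(d)//B3LYP-D3(BJ)/def2-SVP in the gas phase. And the shift: with B3LYP-D3(BJ)/def2-SVP as the reference, M06-2X/6-31G(d)//B3LYP-D3(BJ)/def2-SVP gives a barrier, counted from the separated molecules, that is 3.6 kcal/mol higher, in electronic energy in the gas phase.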